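`C=C/[CH:7]=[N+:9](/C)[O-:8].C[N:4]=[CH2:1]`

Take the two bonds to be made, C7-N4 and O8-C1, in this reaction: `C=C/[CH:7]=[N+:9](/C)[O-:8].C[N:4]=[CH2:1]>>C=C[C@@H:7]1[N:9](C)[O:8][CH2:1][N:4]1C`. The step drawn here, read from left to right, is a 1,3-dipolar cycloaddition of a nitrone to an imine. What is each molecule? The nitrone has C7 doubly bonded to N9 and N9 singly bonded to O8; N9 bears a methyl group and a formal positive charge, O8 bears a formal negative charge, and C7 carries one hydrogen and a vinyl group. In the imine, N4 bears a methyl group and is doubly bonded to C1, a methylene end. And what has to give way? C7-N9 drops to a single bond, and N4-C1 drops to a single bond. What comes out? The product has a five-membered ring running C7, N9, O8, C1, N4, and it carries no formal charges. The transition state is exo, and at that saddle point the reacting atoms form a ring of five atoms. Each barrier stands above the separated molecules; one level serves throughout, B3LYP-D3(BJ)/def2-SVP, and the energies are electronic; every structure stays as optimised in the gas phase; a solvent model changes the energy alone. This step's barrier is 18.6 kcal/mol in a conductor-like polarizable continuum model of acetonitrile and 17.3 kcal/mol in the SMD (solvation model based on density) continuum model of acetonitrile, a shift of -1.3 kcal/mol with the change of model. Taking the 65 counted steps of the class together, the barrier shifts by a median of -1.1 kcal/mol, in eight of ten steps by -1.7 kcal/mol to -0.6 kcal/mol; this step belongs to those counted and lies within that span. Turning to a further step of this class, the estimate of the barrier in the SMD model of acetonitrile is the value in the conductor-like model of acetonitrile less 1.1 kcal/mol, plus or minus 0.6 kcal/mol (so far does the span reach from its median); the margin is as wide as the shift scatters in the class and says nothing of a model's accuracy; the margin of this class is larger than half of its median shift (0.6 kcal/mol against 1.1 kcal/mol): in eight of ten counted steps the barrier shifts the same way, by -1.7 kcal/mol at one end and -0.6 kcal/mol at the other. Carried out on this step, the rule gives 18.6 kcal/mol less 1.1 kcal/mol, that is 17.5 kcal/mol, beside 17.3 kcal/mol computed in the SMD model of acetonitrile; the gap, 0.2 kcal/mol, lies inside the margin; with nothing taken off the gap would be 1.3 kcal/mol.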